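A: Read the groups off the drawing, `O=[C:3]1[CH2:4][CH:9]=[C:5]1C1OCCO1>>O=[C:3]=[C:5](C1OCCO1)[CH:9]=[CH2:4]`. The left side is a four-membered ring with a ketone in it, and a five-membered ring with two oxygens hangs on it.

B: Where do those groups sit?

A: The carbonyl carbon is C3. Its neighbours in the ring are the methylene C4 and the carbon C5. C5 carries the ring with two oxygens and shares a double bond with C9, which bears one hydrogen.

B: And the right side?

A: There the four-membered ring is open. C3-C4 breaks, C3-C5 rises to a double bond, C9-C4 rises to a double bond, and C5-C9 drops to a single bond. The oxygen stays on C3, and the ring with two oxygens stays on C5.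

As drawn, from left to right, this step is an electrocyclic ring opening of a cyclobutenone to a vinylketene.

B: How high is the saddle point? And does one saddle point carry one number, or several?

A: Take the bare energy as the starting point. The level is ωB97M-V/def2-TZVP//B3LYP-D3(BJ)/def2-SVP in the gas phase, the energies are given in electronic energy and a barrier is counted from the reactant at its lowest located minimum, unless something else is named. The calculation gives a 29.5 kcal/mol barrier at ωB97M-V/def2-TZVP//B3LYP-D3(BJ)/def2-SVP in the gas phase, in electronic energy, above the reactant at its lowest located minimum.

B: What comes with zero-point energy?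

A: Zero-point energy is the vibrational energy that a molecule keeps even at absolute zero. Adding it, the step has a 27.6 kcal/mol barrier at ωB97M-V/def2-TZVP//B3LYP-D3(BJ)/def2-SVP in the gas phase, in electronic energy with zero-point energy, above the reactant at its lowest located minimum.

B: Enthalpy next?

A: Next comes a 27.6 kcal/mol barrier at ωB97M-V/def2-TZVP//B3LYP-D3(BJ)/def2-SVP in the gas phase, in enthalpy, above the reactant at its lowest located minimum.

B: And free energy?

A: The saddle point stands at a 27.3 kcal/mol barrier at ωB97M-V/def2-TZVP//B3LYP-D3(BJ)/def2-SVP in the gas phase, in free energy (harmonic, 1 atm), above the reactant at its lowest located minimum. In the other standard state, the step has a 27.3 kcal/mol barrier at ωB97M-V/def2-TZVP//B3LYP-D3(BJ)/def2-SVP in the gas phase, in free energy (harmonic, 1 M), above the reactant at its lowest located minimum.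

B: What happens once the low modes get their own treatment?

A: The calculation arrives at a 27.5 kcal/mol barrier at ωB97M-V/def2-TZVP//B3LYP-D3(BJ)/def2-SVP in the gas phase, in free energy (low modes after Grimme, 1 atm), above the reactant at its lowest located minimum. Its counterpart in the other standard state is a 27.5 kcal/mol barrier at ωB97M-V/def2-TZVP//B3LYP-D3(BJ)/def2-SVP in the gas phase, in free energy (low modes after Grimme, 1 M), above the reactant at its lowest located minimum.

B: Those barriers all take their energies from one level. What do the shifts look like on the level of the geometries alone?

A: Starting with zero-point energy, the barrier, counted from the reactant at its lowest located minimum, falls by 1.9 kcal/mol when electronic energy with zero-point energy takes the place of electronic energy at B3LYP-D3(BJ)/def2-SVP in the gas phase. For enthalpy, the barrier, counted from the reactant at its lowest located minimum, falls by 1.9 kcal/mol when enthalpy takes the place of electronic energy at B3LYP-D3(BJ)/def2-SVP in the gas phase. With the harmonic treatment, the barrier, counted from the reactant at its lowest located minimum, falls by 2.2 kcal/mol when free energy (harmonic, 1 atm) takes the place of electronic energy at B3LYP-D3(BJ)/def2-SVP in the gas phase. With the low modes after Grimme, the barrier, counted from the reactant at its lowest located minimum, falls by 2.0 kcal/mol when free energy (low modes after Grimme, 1 atm) takes the place of electronic energy at B3LYP-D3(BJ)/def2-SVP in the gas phase.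

B: Where does the step lead?

A: The step has a -3.4 kcal/mol reaction energy at B3LYP-D3(BJ)/def2-SVP in the gas phase, in electronic energy, between the minima at the two ends of the path. It also has a -1.2 kcal/mol reaction energy at ωB97M-V/def2-TZVP//B3LYP-D3(BJ)/def2-SVP in the gas phase, in electronic energy, between the minima at the two ends of the path.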